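`O=C[C:6]([CH:2]=[CH2:4])=[CH2:8].C[C:9](c1ccco1)=[S:5]>>C[C@:9]1(c2ccco2)[CH2:8][C:6](C=O)=[CH:2][CH2:4][S:5]1`

`O=C[C:6]([CH:2]=[CH2:4])=[CH2:8].C[C:9](c1ccccc1)=[S:5]>>C[C@:9]1(c2ccccc2)[CH2:8][C:6](C=O)=[CH:2][CH2:4][S:5]1`

Read from left to right, both reactions drawn here are of one class: each is a hetero-Diels-Alder reaction of a diene with a thiocarbonyl compound.

The 2-furyl member and the phenyl member share one diene: a chain of four carbons in the sequence C8, C6, C2, C4, with a double bond between C8 and C6, a double bond between C2 and C4, and a formyl group on C6. The partner in each is a thiocarbonyl compound with a double bond between C9 and S5, and C9 also carries a methyl group. In both reactions two bonds form: C8-C9 joins one end of the diene to the thiocarbonyl carbon, and C4-S5 joins the other end to the sulfur. The drawing shows no bond that is lost outright. C8-C6 drops to a single bond, C2-C4 drops to a single bond, and C9-S5 drops to a single bond, while C6-C2 rises to a double bond.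

The one group that is changed stands on C9, an atom that gains a new bond. In the 2-furyl member it is a five-membered ring containing one oxygen, bound to C9 through the ring carbon next to that oxygen; in the phenyl member it is a six-membered ring of carbons. Each product is a six-membered ring of S5, C9, C8, C6, C2 and C4, and C9 is a stereocentre as drawn.

At 1.0 kcal/mol or less a gap counts as too close to call; a barrier means, for both members, the height above the separated molecules; electronic energy and the level B3LYP-D3(BJ)/def2-SVP apply to every barrier here; each structure is the one optimised in the gas phase, with the solvent model added by a single-point calculation. Each member's transition state is the exo one; the endo paths are not compared here.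

For the 2-furyl member the barrier in the gas phase is 6.7 kcal/mol, for the phenyl member it is 5.1 kcal/mol; the phenyl member's is the lower by 1.6 kcal/mol.

In a conductor-like polarizable continuum model of toluene the barrier is 7.4 kcal/mol for the 2-furyl member and 5.5 kcal/mol for the phenyl member: the two lie 1.9 kcal/mol apart, and the phenyl member has the lower barrier.

Between the gas phase and the conductor-like model of toluene the two barriers move by +0.7 kcal/mol (the 2-furyl member) and +0.4 kcal/mol (the phenyl member); the gap, the phenyl member's barrier less the 2-furyl member's, goes from -1.6 kcal/mol to -1.9 kcal/mol: a move of 0.3 kcal/mol.

Over 80 counted pairs, made of 107 reactions of this class, the median size of a barrier's move is 0.4 kcal/mol, that of a gap's move 0.2 kcal/mol; 0.4 kcal/mol or less is the move of eight gaps in ten; of the 57 pairs with a called gap in the gas phase the order is the same in the conductor-like model of toluene for 57, the other way round for none and too close to call for none; the class's count takes in this pair too.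

Where a further pair of the class comes in, the gap in the gas phase carries over to the conductor-like model of toluene as it is, within 0.4 kcal/mol in eight cases of ten; the barriers themselves move at least twice as far: 0.4 kcal/mol in the median against 0.2 kcal/mol; these numbers are on the change of medium alone, not on how true the continuum model is.

The gap of this pair moves by 0.3 kcal/mol, which lies within the 0.4 kcal/mol that covers eight cases of ten; the phenyl member has the lower barrier in the gas phase and in the conductor-like model of toluene alike: the order holds.

How often such an estimate holds was counted on some computed cases of the class; for further cases it may hold less often.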